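Every bond stays the same on both sides of this step, and you draw the start and the end alike: `[CH2:6]1[CH:7]([CH2:3][CH2:2][CH2:1][CH2:5]1)[C@H:4]([C@@H](C(C(OC)=O)=C)c1ccccc1)O`. The step is a cyclohexane ring moving out of its chair. Follow the labels around the moving part: C7, C6, C5, C1, C2 and C3, with C3 bonded back to C7. OrbMol v2 (a neural network potential) yielded both geometries and energies. Now look at what the ring carries. C7 holds the lone substituent, a chain that begins at C4, and the other ring carbons are plain methylene groups. C4 bears a hydroxyl group, and its neighbour along the chain bears a phenyl ring and an acrylate unit, a methyl ester on a carbon with a terminal methylene. Does that chain start axial or equatorial? C4 on C7 is equatorial in the starting chair. The potential stands in for ωB97M-V in def2-TZVPD. Which shapes does the ring pass between? A chair lies at the start and a twist-boat at the end. How deep is the pucker at each point? In the chair the total pucker of the ring is 0.57 Å, at the saddle point 0.59 Å, in the twist-boat 0.80 Å. Barriers start from the first minimum, in gas-phase electronic energy. What must the ring cross to leave its start? It crosses a barrier of 11.4 kcal/mol. The barrier is that of a single initial conformer. And where does it land? The step ends 6.0 kcal/mol above its start. From there the ring faces a barrier of 5.4 kcal/mol for the way back. The step stops short of the opposite chair, which was left out.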